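Start with what sits on the atoms that react. In `C=[C:2]=[O:4]`, C2 is the central carbon of the cumulated chain: it bears a methylene end on one side and O4 on the other, doubly bonded to both. In `CO[C:3](C)=[C:7]=O`, C3 is the substituted end of the same kind of chain: it bears a methoxy group and a methyl group and is doubly bonded to C7, and C7 is the central carbon, with its own oxygen doubly bonded on its other side. The drawn product is `C=[C:2]1[O:4][C:7](=O)[C@:3]1(C)OC`. The step drawn here, read from left to right, is a [2+2] cycloaddition of two ketenes to a 4-alkylidene beta-lactone (the diketene type).

Four bonds change, all among C2, C3, C7 and O4. C3-C2 forms: the substituted end of the methoxy methyl ketene joins the central carbon of the parent ketene. C7-O4 forms: the oxygen of the parent ketene joins the central carbon of the methoxy methyl ketene. C3-C7 drops to a single bond, and C2-O4 drops to a single bond. The oxygen on C7 keeps its double bond, and so does the methylene end on C2. The methoxy and methyl groups stay on C3. New in the product is a four-membered ring, running from C2 through O4, C7 and C3 back to C2. In it C2 bears the exocyclic methylene, C7 is the lactone carbonyl carbon, and C3 is a quaternary centre, drawn with a defined configuration, bearing the methyl and methoxy groups.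

The geometries come from B3LYP-D3(BJ)/def2-SVP; the barriers, electronic energies in the gas phase, count from the separated molecules. The barrier of this step: 12.1 kcal/mol at B3LYP-D3(BJ)/def2-SVP; 14.8 kcal/mol at B3LYP-D3(BJ)/def2-TZVP; the move, +2.7 kcal/mol. Of its class 266 steps are computed alike: for them that move has a median of +2.5 kcal/mol, and eight of ten lie between +1.2 kcal/mol and +3.4 kcal/mol: this step lies inside that span. In eight of ten or more of these steps the class's median, added to the barrier at B3LYP-D3(BJ)/def2-SVP, gave the barrier at B3LYP-D3(BJ)/def2-TZVP to within 1.3 kcal/mol: on a next step of the class computed alike allow for that much. Held against this step: the sum, 14.6 kcal/mol, lies 0.2 kcal/mol from the barrier at B3LYP-D3(BJ)/def2-TZVP, 14.8 kcal/mol: inside the allowance.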